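Start with the drawing. The starting diene is `C[Si:1](C)(C)[C@H:7]1[CH:8]=[CH:6][CH:3]=[C:9]1c1ccco1`, a five-membered carbon ring with two double bonds. The trimethylsilyl group sits on C7, the one ring carbon without a double bond. On one side of C7 lies C9, which holds a furan ring and is double-bonded to C3. On the other side lies C8, which carries a hydrogen and is double-bonded to C6.

The product is `C[Si:1](C)(C)[C@H:8]1[CH:6]=[CH:3][C:9](c2ccco2)=[CH:7]1`. The silyl group now sits on C8, one carbon along the ring, and the furan ring is still on C9. No atom leaves or joins, and the product is an isomer of the starting diene.

Bond by bond, Si1-C7 breaks and the new Si1-C8 bond forms. In the ring, C7-C9 rises to a double bond, C6-C3 rises to a double bond, C8-C6 drops to a single bond and C3-C9 drops to a single bond.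

The saddle point of this shift and the minima on both sides were optimised at B3LYP-D3(BJ)/def2-SVP in the gas phase. The other two levels are single points on those structures.

Anyone planning around this silyl shift has plain questions. How high is the barrier? How far does that number differ from level to level? How do the two sides of the step compare in energy?

Barriers are counted from the reactant at its lowest located minimum; unless something else is named they are given in electronic energy, in the gas phase, at B3LYP-D3(BJ)/def2-SVP.

Take the shifts one level at a time. Set against B3LYP-D3(BJ)/def2-SVP, M06-2X/6-311+G(d,p)//B3LYP-D3(BJ)/def2-SVP lowers the barrier, counted from the reactant at its lowest located minimum, by 1.6 kcal/mol, both in electronic energy in the gas phase. Turning to the remaining level, set against B3LYP-D3(BJ)/def2-SVP, ωB97X-D/6-311+G(d,p)//B3LYP-D3(BJ)/def2-SVP moves the barrier, counted from the reactant at its lowest located minimum, by 0.5 kcal/mol, which counts as about the same, both in electronic energy in the gas phase.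

Now the barriers themselves. With the saddle point and the minima on both sides kept as optimised at B3LYP-D3(BJ)/def2-SVP, the barrier in electronic energy above the reactant at its lowest located minimum in the gas phase comes to 15.4 kcal/mol at B3LYP-D3(BJ)/def2-SVP, 13.8 kcal/mol at M06-2X/6-311+G(d,p) and 15.9 kcal/mol at ωB97X-D/6-311+G(d,p).

That leaves the two ends of the step. The calculation places them at a 1.9 kcal/mol reaction energy in electronic energy between the separate, relaxed molecules of the two sides at B3LYP-D3(BJ)/def2-SVP in the gas phase. Next comes a 1.7 kcal/mol reaction energy in electronic energy between the separate, relaxed molecules of the two sides at M06-2X/6-311+G(d,p)//B3LYP-D3(BJ)/def2-SVP in the gas phase. The remaining level gives a 1.3 kcal/mol reaction energy in electronic energy between the separate, relaxed molecules of the two sides at ωB97X-D/6-311+G(d,p)//B3LYP-D3(BJ)/def2-SVP in the gas phase.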